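`C[c:9]1[cH:2][cH:6]c(=O)o[cH:5]1.C[C:4]#[C:7]C(F)(F)F`

Reacting atoms first. C5 carries one hydrogen and sits on the ring oxygen, and its other neighbour, C9, bears the methyl group. C6 also carries one hydrogen and sits beside the ring's carbonyl carbon. On the alkyne, C4 bears a methyl group and C7 bears the trifluoromethyl group.

The step as drawn: `C[c:9]1[cH:2][cH:6]c(=O)o[cH:5]1.C[C:4]#[C:7]C(F)(F)F>>C[C:9]1=[CH:2][C@H:6]2C(=O)O[C@@H:5]1[C:4](C)=[C:7]2C(F)(F)F`. The step drawn here, read from left to right, is a Diels-Alder reaction of a 2-pyrone with an alkyne. Two bonds form, C6-C7 and C5-C4, and the ring oxygen and the carbonyl carbon end up as a bridge between C5 and C6.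

How hard should this be? The forecaster reasoned that the polar pull between C5 and C4 and between C6 and C7 would be weak. It reasoned that both partners are electron-poor, so the orbital gap should be large and charge transfer should give the transition state only slight help. The forecaster thought alkynes poorer partners than alkenes in such additions, and it reasoned that the ester bridge must bend as the two ends pyramidalize. The barrier would then stand above that of a simple activated diene and alkene. For the whole step, the forecaster reasoned that two sigma bonds replacing two pi bonds should make the energy run clearly downhill, and it argued that the lost delocalization of the pyrone and the bridged skeleton should pay part of that back.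

Now the calculation. Convention for everything below: energies are given in electronic energy at ωB97M-V/def2-TZVP//B3LYP-D3(BJ)/def2-SVP in the gas phase, unless something else is named, and a barrier is counted from the separated molecules. For this saddle point the calculation gives a 21.6 kcal/mol barrier in electronic energy above the separated molecules at ωB97M-V/def2-TZVP//B3LYP-D3(BJ)/def2-SVP in the gas phase. The blind forecast of 27.0 kcal/mol for the barrier in electronic energy above the separated molecules at ωB97M-V/def2-TZVP//B3LYP-D3(BJ)/def2-SVP in the gas phase was 5.4 kcal/mol too high.

Where does the count start? The two partners can also sit together as a complex, a minimum at the reactant end of the path. Counted from there, the same saddle point has a 29.7 kcal/mol barrier in electronic energy above the complex of the two partners at ωB97M-V/def2-TZVP//B3LYP-D3(BJ)/def2-SVP in the gas phase.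

Next, the level. Keeping the structures of the saddle point and of the minima on both sides as B3LYP-D3(BJ)/def2-SVP gave them, the barrier in electronic energy above the separated molecules in the gas phase is 17.5 kcal/mol at B3LYP-D3(BJ)/def2-SVP, 21.4 kcal/mol at B3LYP-D3(BJ)/def2-TZVP, 15.4 kcal/mol at PBE0-D3(BJ)/def2-SVP, 20.9 kcal/mol at ωB97X-D/def2-SVP and 21.6 kcal/mol at ωB97M-V/def2-TZVP. Measured against the geometry's own level, going from B3LYP-D3(BJ)/def2-SVP to B3LYP-D3(BJ)/def2-TZVP//B3LYP-D3(BJ)/def2-SVP, in electronic energy in the gas phase, raises the barrier, counted from the separated molecules, by 3.9 kcal/mol. A change of functional is the other move: going from B3LYP-D3(BJ)/def2-SVP to PBE0-D3(BJ)/def2-SVP//B3LYP-D3(BJ)/def2-SVP, in electronic energy in the gas phase, lowers the barrier, counted from the separated molecules, by 2.1 kcal/mol. In the same way, going from B3LYP-D3(BJ)/def2-SVP to ωB97X-D/def2-SVP//B3LYP-D3(BJ)/def2-SVP, in electronic energy in the gas phase, raises the barrier, counted from the separated molecules, by 3.4 kcal/mol.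

Where the step leads. The path ends with a reaction energy in electronic energy between the minima at the two ends of the path at B3LYP-D3(BJ)/def2-SVP in the gas phase that comes to -30.2 kcal/mol. Next comes a reaction energy in electronic energy between the minima at the two ends of the path at ωB97M-V/def2-TZVP//B3LYP-D3(BJ)/def2-SVP in the gas phase that comes to -35.5 kcal/mol. The third figure is a reaction energy in electronic energy between the separate, relaxed molecules of the two sides at ωB97M-V/def2-TZVP//B3LYP-D3(BJ)/def2-SVP in the gas phase that comes to -43.5 kcal/mol. The blind forecast of -31.0 kcal/mol for the reaction energy in electronic energy between the separate, relaxed molecules of the two sides at ωB97M-V/def2-TZVP//B3LYP-D3(BJ)/def2-SVP in the gas phase was 12.5 kcal/mol too high.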